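`[CH2:1]=[NH+:8][CH2-:9].CC(C)(C)[CH:2]=[CH2:5]>>CC(C)(C)[C@@H:2]1[CH2:9][NH:8][CH2:1][CH2:5]1`

`[CH2:1]=[NH+:8][CH2-:9].CC(C)O[CH:2]=[CH2:5]>>CC(C)O[C@@H:2]1[CH2:9][NH:8][CH2:1][CH2:5]1`

Taken from left to right as drawn, the one reaction is a 1,3-dipolar cycloaddition of an azomethine ylide to an alkene and so is the other.

The tert-butyl member and the isopropoxy member have the same azomethine ylide on the left-hand side, a chain of C1, N8 and C9 with a formal positive charge on N8 and a formal negative charge on C9. Each left-hand side also has an alkene with the double bond C5-C2, and C5 is the unsubstituted methylene end. The right-hand side of each member is one uncharged molecule, a five-membered ring of C2, C9, N8, C1 and C5. This ring has two new bonds, C1-C5 and C9-C2. C1-N8 drops to a single bond, and C5-C2 drops to a single bond. The one group changed sits on C2: tert-butyl in the tert-butyl member, isopropoxy, bound through its oxygen, in the isopropoxy member. On the left-hand side C2 is an alkene carbon, on the right-hand side a ring carbon. On both sides the group sits directly on an atom whose bonds change.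

What is compared throughout is the reaction energy at B3LYP-D3(BJ)/def2-SVP in the gas phase; the four numbers rest on the structures optimised at B3LYP-D3(BJ)/def2-SVP, on which the harmonic frequencies are computed at the same level; right-hand side less left-hand side, taken between the separate, relaxed molecules of the two sides: that is either member's reaction energy; lower means further towards the negative; at 1.0 kcal/mol or less apart, two reaction energies are too close to call; in the free energies the temperature is 298.15 K and each molecule is an ideal gas at 1 atm; a product that is one molecule has less free motion than the two reactants had, and only the free energy counts that loss of entropy.

For the reaction energy in electronic energy the calculation returns -65.5 kcal/mol for the tert-butyl member and -63.1 kcal/mol for the isopropoxy member; the two differ by 2.4 kcal/mol, with the tert-butyl member the lower.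

The tert-butyl member's reaction energy in free energy amounts to -46.5 kcal/mol, the isopropoxy member's to -45.2 kcal/mol: a difference of 1.3 kcal/mol, and the tert-butyl member lies lower.

The difference, the isopropoxy member's reaction energy less the tert-butyl member's, is itself a reaction energy: that of a formal exchange, the isopropoxy member's reaction run forwards and the tert-butyl member's run backwards.

The step from electronic energy to free energy changes the reaction energy of the tert-butyl member by +19.0 kcal/mol and that of the isopropoxy member by +17.9 kcal/mol: the difference goes from +2.4 kcal/mol to +1.3 kcal/mol, a change of 1.1 kcal/mol.

The count for this class covers 381 pairs built from 354 reactions: the median sizes are 18.6 kcal/mol for the shift of a reaction energy and 0.5 kcal/mol for the change of a difference; in eight pairs out of ten the change stays at 1.0 kcal/mol or less; ranking is possible in electronic energy for 298 pairs: in free energy the ranking comes out the same in 278, opposite in none, too close to call in 20; that count includes this pair.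

Looking ahead to the next pair of this class, carry the difference in electronic energy over unchanged; eight times out of ten the difference in free energy lies within 1.0 kcal/mol of that; the lower member stays the lower in 278 of 298 pairs that can be ranked; one reaction energy alone shifts by 18.6 kcal/mol in the median, at least double the 0.5 kcal/mol of a difference; what is measured is the change of the kind of energy, not the error of the harmonic treatment.

This pair's own difference changes by 1.1 kcal/mol between the two settings, outside the rule's 1.0 kcal/mol; in electronic energy as in free energy, the lower reaction energy belongs to the tert-butyl member.

How often such an estimate holds was counted on some computed cases of the class; for further cases it may hold less often.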